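Start at the reactant end of the path, where nothing has moved yet and every bond is as drawn: `C[Si](C)(C)/[CH:9]=[C:11](Cl)/[CH:4]=[CH:5]\[CH:3]=[CH:2]/[CH3:8]>>C[Si](C)(C)[CH2:9]/[C:11](Cl)=[CH:4]\[CH:5]=[CH:3]/[CH:2]=[CH2:8]`. As drawn, from left to right, this step is a [1,7]-sigmatropic hydrogen shift.

Take the reactant the way a synthetic chemist takes any new substrate, by walking along the chain. It is an open-chain triene. At one end stands C8, a plain methyl group with three hydrogens, H8 among them, bonded to C2. The chain then runs through C3, C5, C4 and C11 to C9, with double bonds at C2-C3, C5-C4 and C11-C9 and single bonds between them. C2, C3, C5 and C4 each carry one hydrogen and nothing else. C9, at the other end, is an alkene carbon with one hydrogen and a trimethylsilyl group. Its neighbour C11 carries a chlorine atom and no hydrogen. Both substituents therefore stand at the end of the chain that receives the hydrogen, one on the receiving carbon C9 and one next door on C11. The end that gives up the hydrogen, C8 and its neighbour C2, bears no substituent at all.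

Only one atom travels. H8 leaves C8 and ends up on C9: the new bond H8-C9 forms, and H8-C8 breaks. Everything between those two carbons is a shift of the double bonds along the chain. C8-C2 rises to a double bond, C3-C5 rises to a double bond and C4-C11 rises to a double bond. In the same step C2-C3 drops to a single bond, C5-C4 drops to a single bond and C11-C9 drops to a single bond.

The product keeps the carbon skeleton, with each double bond moved one place along. C8 is now a methylene end with two hydrogens, doubly bonded to C2. C9 is a methylene too, holding the former H8, its original hydrogen and the trimethylsilyl group, and it is singly bonded to C11. That makes the product an allylsilane. The chlorine stays on C11, now a carbon of the C4-C11 double bond. No carbon-carbon connection is made or lost, all seven chain carbons keep their sequence, and the product is an isomer of the reactant.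

How far a bond has come means the share that it has made of its change in Wiberg bond order between the path's two ends; energies are electronic, at B3LYP-D3(BJ)/def2-SVP, in the gas phase, counted from the minimum at the reactant end of the path. 16.7 kcal/mol is the barrier, +2.6 kcal/mol the reaction energy. The saddle point in numbers: H8-C9 1.35 Å (bond order 0.46) and H8-C8 1.39 Å (bond order 0.43). 51%: so far, on the mean, the two forming and breaking bonds have come at the saddle point; over 67 steps of the class, computed alike, the median is 49%, and the middle eight tenths run from 46% to 51%: this step lies at the upper edge of that span. Of these steps the half with a reaction energy of -3.7 kcal/mol or under has its saddle points at a median of 48%, the other half at 50%: in this class the bonds have come less far at the saddle points of the more downhill steps; this step is of the less downhill half. Three classes, computed alike and ordered by their median reaction energies, each with that median and, behind it, the median of how far the bonds have come at its saddle points: a 1,3-dipolar cycloaddition of an azomethine ylide to an alkene, 258 steps: -43.0 kcal/mol, 27%; a transfer of two hydrogens from formic acid to an imine, drawn as one step, 37 steps: -17.3 kcal/mol, 50%; this step's class, 67 steps: -3.7 kcal/mol, 49%. With the geometries unchanged, a better level, ωB97M-V/def2-TZVP, gives this step a barrier of 23.8 kcal/mol. A path's ends need not be the lowest conformers: between the lowest located minima of the two sides, ωB97M-V/def2-TZVP gives an electronic reaction energy of -2.5 kcal/mol, so the reaction as a whole is downhill. At ωB97M-V/def2-TZVP the median reaction energy for the 1,3-dipolar cycloaddition of an azomethine ylide to an alkene would be about -52 kcal/mol in place of -43.0 kcal/mol.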